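On seeing the structures, the forecaster thought of a ring closure in which the two ends of a four-carbon chain of alternating double and single bonds come round and join. The starting material is `C=C/C(O)=C/O`, and with the labels on the reacting atoms it reads `O/[CH:5]=[C:4](\O)[CH:9]=[CH2:8]`. C5 is one end of the chain and carries a hydroxyl group. C4 next to it carries the second hydroxyl group. C9 comes next, and C8 is the plain methylene end. The product is `O[C@@H:5]1[CH2:8][CH:9]=[C:4]1O`, a ring of four carbons.

The drawn structures fix the bookkeeping. C5-C8 forms as the new bond of the ring. C4-C5 drops to a single bond. C4-C9 rises to a double bond. C9-C8 drops to a single bond. The hydroxyl groups stay where they are, and C5 becomes a stereocentre.

The forecaster reasoned that the open chain should be well off, with its two double bonds in conjugation and two hydroxyl groups feeding into them. It reasoned that the small ring would be the costlier arrangement, and that the closure should therefore run uphill. From there the forecaster inferred a high barrier, and it thought that the transition state would lie late. The forecaster pictured the new bond as largely made at that point. It thought that the hydroxyl group on C5 would help the transition state and the open chain alike, so that no real saving on the barrier should come of it. For the distance between the two ends, the forecaster expected the value that goes with a product-like closure of this type.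

Now to what the calculation gives, geometry first. The reacting atoms form a ring of four atoms at the saddle point, and the calculation finds C5-C8 measuring 2.15 Å at the transition state. At the far end the calculation gives C5-C8 measuring 1.57 Å at the product end of the path. One convention is needed here: bond orders are Wiberg bond orders in the IAO basis and charges are IAO charges, at B3LYP-D3(BJ)/def2-SVP. The calculation puts a bond order of 0.55 for C5-C8 at the transition state, and C5-C8 stands at 54% of its change in bond order. The three bonds of the old chain show, in the calculation, a bond order of 1.24 for C4-C5, a bond order of 1.50 for C4-C9 and a bond order of 1.35 for C9-C8. As to how the changes are spread along the way, along the path the bonds change in one stage.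

How high is the climb? A word on the energies comes before it: unless something else is named, an energy here is an electronic energy at ωB97M-V/def2-TZVP on geometries from B3LYP-D3(BJ)/def2-SVP in the gas phase, and a barrier is counted from the minimum at the reactant end of the path. The calculation gives a barrier of 37.1 kcal/mol in electronic energy above the minimum at the reactant end of the path at ωB97M-V/def2-TZVP//B3LYP-D3(BJ)/def2-SVP in the gas phase. For the closure as a whole the calculation gives a reaction energy of 6.5 kcal/mol in electronic energy between the minima at the two ends of the path at ωB97M-V/def2-TZVP//B3LYP-D3(BJ)/def2-SVP in the gas phase. The three methods can be set side by side: on this one geometry the barrier in electronic energy above the minimum at the reactant end of the path in the gas phase comes to 36.8 kcal/mol at B3LYP-D3(BJ)/def2-SVP, 38.3 kcal/mol at M06-2X/def2-TZVP and 37.1 kcal/mol at ωB97M-V/def2-TZVP.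

That leaves the verdicts, item by item. On the distance between the chain ends: the blind forecast of 2.15 Å for C5-C8 at the transition state came out exactly right, which counts as a hit. On the height of the climb: the blind forecast of 42.0 kcal/mol for the barrier in electronic energy above the minimum at the reactant end of the path at ωB97M-V/def2-TZVP//B3LYP-D3(BJ)/def2-SVP in the gas phase came out 4.9 kcal/mol too high. On where the saddle point lies along the path: the blind forecast that the transition state would be late does not hold: the transition state is central.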